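On the left of `C[Si](C)(C)C/[CH:5]=[O+:2]/[BH3-:3]>>C[Si](C)(C)C[CH2:5][O:2][BH2:3]`, C5 carries one hydrogen and a methylene group, and that methylene group carries a silicon atom with three methyl groups on it. O2 is joined to C5 by a double bond and to B3 by a single bond, and B3 holds three hydrogens, one of them named H3. As drawn, from left to right, this step is a hydride shift from boron to carbon in the Lewis adduct of a borane and a carbonyl compound.

The reactant is a single molecule, an aldehyde with its oxygen bonded to boron. As drawn, O2 bears a formal plus charge and B3 a formal minus charge. The silicon stands one carbon away from C5 and is bonded to none of the reacting atoms. The four atoms to watch are H3, B3, O2 and C5, and the drawing already links them in a chain: H3 to B3, B3 to O2, O2 to C5. The two ends of that chain are the atoms that become bonded to each other.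

In this step the B3-H3 bond breaks and the H3-C5 bond forms. In the same step, C5-O2 drops to a single bond. B3-O2 is drawn as a single bond on both sides of the arrow. The methylene group and the silicon with its three methyl groups are drawn the same on both sides.

The product, `[BH2:3][O:2][CH2:5]C[Si](C)(C)C`, has one new bond, H3-C5, and carries no formal charges: C5 bears two hydrogens, B3 bears two hydrogens, and O2 bridges C5 and B3 through two single bonds.

The geometries come from B3LYP-D3(BJ)/def2-SVP; the barriers, electronic energies in the gas phase, count from the reactant at its lowest located minimum. From M06-2X/def2-TZVP to ωB97M-V/def2-TZVP this step's barrier goes from 14.4 kcal/mol to 14.5 kcal/mol: by +0.1 kcal/mol. That move has a median of 0.0 kcal/mol in its class (151 steps computed alike) and runs from -0.3 kcal/mol to +0.3 kcal/mol in eight of ten: this step lies inside that span. A small median move, 0.0 kcal/mol: what counts on a next step of this class computed alike is the allowance, 0.3 kcal/mol around the barrier at M06-2X/def2-TZVP with the median added: it held in eight of ten or more of these steps. On this step itself 14.4 kcal/mol with the median added gives 14.4 kcal/mol, 0.1 kcal/mol from the 14.5 kcal/mol at ωB97M-V/def2-TZVP: within that allowance; taken as it is, the barrier at M06-2X/def2-TZVP misses that at ωB97M-V/def2-TZVP by 0.1 kcal/mol; this step is itself among the 151 steps counted.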